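`[CH:3]#[N+:8][NH-:7].O=[N+]([O-])/[CH:4]=[CH:9]/C1CC1>>O=[N+]([O-])[C@H:4]1[NH:7][N:8]=[CH:3][C@@H:9]1C1CC1`

`[CH:3]#[N+:8][NH-:7].CC/[CH:9]=[CH:4]/[N+](=O)[O-]>>CC[C@@H:9]1[CH:3]=[N:8][NH:7][C@H:4]1[N+](=O)[O-]`

The pair shown is made of two reactions of a single class: each time, from left to right as drawn, a 1,3-dipolar cycloaddition of a nitrile imine to an alkene.

The cyclopropyl member and the ethyl member start from the same nitrile imine, the chain C3, N8, N7, and each takes an alkene carrying a nitro group on C4. Those two separate molecules make up the left-hand side of each reaction. On the right-hand side of each stands one molecule, with a ring of five atoms running C3, N8, N7, C4, C9. Two new bonds appear in both members: C3-C9 forms and N7-C4 forms, and the ring closes. The alkene's C9-C4 drops to a single bond. C3-N8, drawn triple on the left, is drawn double on the right. The plus charge on N8 and the minus charge on N7 are gone on the right, where the ring nitrogens carry no formal charge. The one change between the members is the group on C9: the cyclopropyl member has a cyclopropyl group there, the ethyl member an ethyl group. On the left-hand side that group sits directly on the alkene carbon C9, an atom whose bonds change. On the right-hand side it sits on the same atom, now a ring carbon bonded to C3 and C4.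

The reaction energies compared are electronic ones, from the single level B3LYP-D3(BJ)/def2-SVP; which member has the lower, that is the more negative, reaction energy is said only for differences above 1.0 kcal/mol; the structures of reactants and products were optimised once, in the gas phase, and both media use them; a reaction energy is, for both members, the difference between the separate, relaxed molecules of the two sides, left-hand side subtracted from right-hand side.

In the gas phase the cyclopropyl member shows a reaction energy of -63.7 kcal/mol, the ethyl member one of -65.3 kcal/mol, so that the ethyl member lies 1.6 kcal/mol lower.

The cyclopropyl member's reaction energy in a conductor-like polarizable continuum model of acetonitrile amounts to -59.8 kcal/mol, the ethyl member's to -62.3 kcal/mol: the ethyl member is lower in reaction energy by 2.5 kcal/mol.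

The ethyl member's reaction energy less the cyclopropyl member's equals the energy of an exchange on paper, in which the ethyl member's reaction runs forwards and the cyclopropyl member's backwards.

On going from the gas phase to the conductor-like model of acetonitrile the reaction energy of the cyclopropyl member shifts by +3.9 kcal/mol, the one of the ethyl member by +3.0 kcal/mol; the difference between the two changes by 0.9 kcal/mol, from -1.6 kcal/mol to -2.5 kcal/mol.

From 213 reactions of this class 178 pairs were formed and counted: signs aside, the median is 1.2 kcal/mol for a reaction energy's shift and 0.7 kcal/mol for a difference's change, and 1.2 kcal/mol bounds the change in eight pairs out of ten; 123 pairs can be ranked in the gas phase, and in the conductor-like model of acetonitrile the ranking is unchanged in 109, reversed in none and lost, as too close, in 14; the pairs counted for the class include this pair.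

Looking ahead to the next pair of this class, no correction is applied: the difference in the gas phase is taken over in the conductor-like model of acetonitrile, and eight times out of ten that misses by 1.2 kcal/mol or less; the lower member stays the lower in 109 of 123 pairs that can be ranked; single reaction energies are shifted more, but less than twice as much: 1.2 kcal/mol against 0.7 kcal/mol in the median; agreement between the two settings is counted; the accuracy of the continuum model is a separate matter.

In this pair the difference changes by 0.9 kcal/mol, within the rule's 1.2 kcal/mol; and the ethyl member keeps the lower reaction energy from the gas phase to the conductor-like model of acetonitrile.

How often such an estimate holds was counted on some computed cases of the class; for further cases it may hold less often.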